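`C[C:10]([CH3:2])=[C:6](C)[CH-:3][N+:9]#[C:7]c1ccoc1`

Two bonds carry the drawn change, H2-C2 and H2-C7, in this reaction: `C[C:10]([CH3:2])=[C:6](C)[CH-:3][N+:9]#[C:7]c1ccoc1>>C[C:10](=[CH2:2])/[C:6](C)=[CH:3]\[N:9]=[CH:7]\c1ccoc1`. The H2-C2 bond breaks. The H2-C7 bond forms. C2-C10 rises to a double bond. C6-C3 rises to a double bond. C10-C6 drops to a single bond. N9-C7 drops to a double bond. The step drawn here, read from left to right, is a [1,6] shift of hydrogen from a methyl group, cis to the dipole on the far carbon of the vinyl group, to the nitrile carbon of a C-vinyl nitrile ylide, giving a 2-azatriene.

I have one saddle point, and I want its height. How high is it? Does that height stay put when I change the kind of energy? Does it stay put when I change the level, or the medium? I settle the convention now. Unless the sentence names something else, read every energy as electronic energy at ωB97M-V/def2-TZVP on geometries from B3LYP-D3(BJ)/def2-SVP in the gas phase and every barrier as measured from the reactant at its lowest located minimum. The calculation places this saddle point at a 14.2 kcal/mol barrier at ωB97M-V/def2-TZVP//B3LYP-D3(BJ)/def2-SVP in the gas phase, in electronic energy, above the reactant at its lowest located minimum.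

Now I go through the kinds of energy, one at a time. Zero-point energy comes in next, and I get a 12.0 kcal/mol barrier at ωB97M-V/def2-TZVP//B3LYP-D3(BJ)/def2-SVP in the gas phase, in electronic energy with zero-point energy, above the reactant at its lowest located minimum. I move on to enthalpy. Here I write down an 11.0 kcal/mol barrier at ωB97M-V/def2-TZVP//B3LYP-D3(BJ)/def2-SVP in the gas phase, in enthalpy, above the reactant at its lowest located minimum. Free energy is my next stop. It comes to a 14.1 kcal/mol barrier at ωB97M-V/def2-TZVP//B3LYP-D3(BJ)/def2-SVP in the gas phase, in free energy (harmonic, 1 atm), above the reactant at its lowest located minimum. The treatment of low modes after Grimme places each vibration's entropy between that of a harmonic oscillator and that of a free rotor, the softer vibration sitting closer to the rotor, while zero-point energy and enthalpy stay harmonic. With that treatment I have a 13.3 kcal/mol barrier at ωB97M-V/def2-TZVP//B3LYP-D3(BJ)/def2-SVP in the gas phase, in free energy (low modes after Grimme, 1 atm), above the reactant at its lowest located minimum. One more switch remains, the standard state. The harmonic free energy then stands at a 14.1 kcal/mol barrier at ωB97M-V/def2-TZVP//B3LYP-D3(BJ)/def2-SVP in the gas phase, in free energy (harmonic, 1 M), above the reactant at its lowest located minimum. The low-mode free energy stands at a 13.3 kcal/mol barrier at ωB97M-V/def2-TZVP//B3LYP-D3(BJ)/def2-SVP in the gas phase, in free energy (low modes after Grimme, 1 M), above the reactant at its lowest located minimum.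

Now I keep the geometries and change the level. Side by side, the barrier in electronic energy above the reactant at its lowest located minimum in the gas phase, always with the saddle point and the minima on both sides as optimised at B3LYP-D3(BJ)/def2-SVP, comes to 11.5 kcal/mol at B3LYP-D3(BJ)/def2-SVP, 14.5 kcal/mol at M06-2X/6-311+G(d,p), 12.2 kcal/mol at ωB97X-D/def2-SVP and 14.2 kcal/mol at ωB97M-V/def2-TZVP. I hold each against the geometry's own level. First comparison: in electronic energy in the gas phase, the change from B3LYP-D3(BJ)/def2-SVP to M06-2X/6-311+G(d,p)//B3LYP-D3(BJ)/def2-SVP raises the barrier, counted from the reactant at its lowest located minimum, by 3.0 kcal/mol. Second comparison: in electronic energy in the gas phase, the change from B3LYP-D3(BJ)/def2-SVP to ωB97X-D/def2-SVP//B3LYP-D3(BJ)/def2-SVP moves the barrier, counted from the reactant at its lowest located minimum, by 0.7 kcal/mol: the two values count as about the same.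

Last, the medium. Turning to the continuum models, at B3LYP-D3(BJ)/def2-SVP, in electronic energy, a conductor-like polarizable continuum model of acetonitrile in place of the gas phase raises the barrier, counted from the reactant at its lowest located minimum, by 1.2 kcal/mol. I stay with that solvent and switch the model: at B3LYP-D3(BJ)/def2-SVP, in electronic energy, the SMD (solvation model based on density) continuum model of acetonitrile in place of the gas phase raises the barrier, counted from the reactant at its lowest located minimum, by 1.9 kcal/mol. Then I change the solvent: at B3LYP-D3(BJ)/def2-SVP, in electronic energy, a conductor-like polarizable continuum model of toluene in place of the gas phase moves the barrier, counted from the reactant at its lowest located minimum, by 0.6 kcal/mol: the two values count as about the same. One model remains: at B3LYP-D3(BJ)/def2-SVP, in electronic energy, the SMD (solvation model based on density) continuum model of toluene in place of the gas phase raises the barrier, counted from the reactant at its lowest located minimum, by 1.2 kcal/mol.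

Where does the step lead? The step carries a reaction energy of -26.3 kcal/mol at ωB97M-V/def2-TZVP//B3LYP-D3(BJ)/def2-SVP in the gas phase, in electronic energy, between the minima at the two ends of the path. It also carries a reaction energy of -21.1 kcal/mol at B3LYP-D3(BJ)/def2-SVP in the gas phase, in electronic energy, between the minima at the two ends of the path.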